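`O=[N+]([O-])c1ccc([C:6]([O:9][CH2:4][CH:1]=[CH2:8])=[S:2])cc1>>O=[N+]([O-])c1ccc([C:6](=[O:9])[S:2][CH2:8][CH:1]=[CH2:4])cc1`

`CC(C)(C)[C:6]([O:9][CH2:4][CH:1]=[CH2:8])=[S:2]>>CC(C)(C)[C:6](=[O:9])[S:2][CH2:8][CH:1]=[CH2:4]`

As drawn, from left to right, either reaction is a [3,3] rearrangement of an O-allylic thiono compound to the S-allylic thiolo compound, drawn as one step.

One swap separates the two structures: the group on C6. The 4-nitrophenyl member carries a benzene ring there, bonded to C6 through one ring carbon, with a nitro group on the ring carbon opposite that one. The tert-butyl member carries a quaternary carbon there, with three methyl groups on it. Everything else is shared. In each reactant, C6 has a double bond to S2 and a single bond to O9, and O9 holds the allyl chain: C4 is the methylene carbon on oxygen, C1 the middle carbon, C8 the terminal methylene of the C1-C8 double bond. The same bonds change in both members. S2-C8 forms and O9-C4 breaks. Along the chain of reacting atoms, C6-O9 rises to a double bond, S2-C6 drops to a single bond, C4-C1 rises to a double bond and C1-C8 drops to a single bond. Where the changed group sits: directly on C6, which is one of the reacting atoms. C6 keeps its bonds to S2, O9 and the group, and only the two bonds to sulfur and oxygen change order. The nitro group stands out on the ring, away from the reacting atoms. In each product, C6 is a carbonyl carbon, double-bonded to O9 and single-bonded to S2. S2 now holds the allyl chain through C8, and the double bond lies between C4 and C1.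

Each structure is the one optimised at B3LYP-D3(BJ)/def2-SVP, whatever the level of its energy; a barrier means, for both members, the height above the reactant at its lowest located minimum; all barriers here are electronic energies in the gas phase; which barrier is the lower is said only for gaps over 1.0 kcal/mol.

For the 4-nitrophenyl member the barrier at B3LYP-D3(BJ)/def2-SVP is 27.0 kcal/mol, for the tert-butyl member it is 27.6 kcal/mol; with 0.6 kcal/mol between the two, the barriers are too close to call.

At ωB97M-V/def2-TZVP the calculation gives 31.8 kcal/mol for the 4-nitrophenyl member and 33.0 kcal/mol for the tert-butyl member; between the two lies a gap of 1.2 kcal/mol, the 4-nitrophenyl member being the lower.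

Between B3LYP-D3(BJ)/def2-SVP and ωB97M-V/def2-TZVP the two barriers move by +4.8 kcal/mol (the 4-nitrophenyl member) and +5.4 kcal/mol (the tert-butyl member); the gap between the two, counted as the tert-butyl member's barrier less the 4-nitrophenyl member's, changes from +0.6 kcal/mol to +1.2 kcal/mol, by 0.6 kcal/mol.

With 143 pairs of 121 reactions of this class counted, the median size of a barrier's move is 5.1 kcal/mol, that of a gap's move 0.4 kcal/mol; 0.8 kcal/mol or less is the move of eight gaps in ten; the order that is called at B3LYP-D3(BJ)/def2-SVP, in 79 pairs, stands at ωB97M-V/def2-TZVP in 68, is turned round in none and is too close to call in 11; this pair is one of those counted.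

For a further pair of this class, take the gap at B3LYP-D3(BJ)/def2-SVP as the estimate of the gap at ωB97M-V/def2-TZVP, usually to within 0.8 kcal/mol; a barrier by itself moves by 5.1 kcal/mol in the median, at least twice as far as a gap (0.4 kcal/mol); how true either level is lies outside these numbers.

Here the gap moves by 0.6 kcal/mol, which is within the allowance of 0.8 kcal/mol; too close to call at B3LYP-D3(BJ)/def2-SVP, the pair's order is called at ωB97M-V/def2-TZVP: the 4-nitrophenyl member has the lower barrier.

How often such an estimate holds was counted on some computed cases of the class; for further cases it may hold less often.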